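In `[CH:5]#[N+:2][CH2-:6].COC(=O)[C:9]1=[CH:1]C(=O)C=CC1=O>>COC(=O)[C@@:9]12C(=O)C=CC(=O)[C@@H:1]1[CH2:6][N:2]=[CH:5]2`, the bonds C5-C9 and C6-C1 have to be made, and C9-C1 drops to a single bond; no bond has to break. As drawn, from left to right, this step is a 1,3-dipolar cycloaddition of a nitrile ylide to an alkene. The ylide, `[CH:5]#[N+:2][CH2-:6]`, is a chain of three heavy atoms. C5 carries one hydrogen and a triple bond to N2; N2 carries the formal positive charge; C6 is a methylene end with the formal negative charge, singly bonded to N2. No substituent other than hydrogen sits on either carbon end. The alkene, `COC(=O)[C:9]1=[CH:1]C(=O)C=CC1=O`, is a benzoquinone bearing a methyl ester group: a six-membered carbon ring with two carbonyl groups opposite each other and two ring double bonds. The double bond that reacts is the one between C9 and C1. C9 bears the ester group and C1 a single hydrogen, and each of the two is bonded to one of the ring carbonyl carbons. The other ring double bond, between two unlabelled carbons, is unchanged in the product. The ends pair as the labels say: C5, the hydrogen-bearing end of the triple bond, joins the ester-bearing C9, and the methylene carbon C6 joins C1. The product, `COC(=O)[C@@:9]12C(=O)C=CC(=O)[C@@H:1]1[CH2:6][N:2]=[CH:5]2`, holds a new five-membered ring of C9, C1, C6, N2 and C5, fused to the six-membered ring through C9-C1. C9 now has four carbon neighbours, one of them the ester carbon, and C1 keeps its hydrogen; both are drawn as stereocentres. C6 is a ring methylene group. The carbon-nitrogen triple bond of the ylide stands in the product as a double bond, and the drawn product has no formal charges. The geometries come from B3LYP-D3(BJ)/def2-SVP; the barriers, electronic energies in the gas phase, count from the complex of the two partners. The two molecules first bind to a complex that lies 10.8 kcal/mol below them at B3LYP-D3(BJ)/def2-SVP; the saddle point lies above that complex and 9.1 kcal/mol below the separated molecules: hence the barriers here count from the complex. One caution: in a basis of this size each partner borrows the other's basis functions once the two are close, which lowers the complex and the transition state by a few kcal/mol against the separated molecules (basis-set superposition). The barrier of this step: 1.7 kcal/mol at B3LYP-D3(BJ)/def2-SVP; 1.9 kcal/mol at ωB97M-V/def2-TZVP; the move, +0.2 kcal/mol. In its class, 193 steps computed alike, the same change comes to +1.3 kcal/mol in the median and to between +0.5 kcal/mol and +1.9 kcal/mol in eight of ten: this step lies under the lower end of that span. For a next step of this class computed alike: add the class's median to the barrier at B3LYP-D3(BJ)/def2-SVP and allow for 0.8 kcal/mol: in eight of ten or more of these steps the sum lay that near the barrier at ωB97M-V/def2-TZVP. For this step the sum is 3.0 kcal/mol and the barrier at ωB97M-V/def2-TZVP 1.9 kcal/mol: 1.1 kcal/mol apart, outside the allowance; taken as it is, the barrier at B3LYP-D3(BJ)/def2-SVP misses that at ωB97M-V/def2-TZVP by 0.2 kcal/mol; this step is itself among the 193 steps counted.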